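When `[N-:7]=[N+:5]=[O:6]` adds across the ring double bond of `CC(=O)O[C:3]1=[CH:8]CCC1`, how high is the barrier for each of its two orientations, and how do the two transition states compare?

Two bonds have to form, O6-C3 and N7-C8 on one path, O6-C8 and N7-C3 on the other, and neither path has a bond that breaks outright. On each path C3-C8 drops to a single bond, and O6-N5 drops to a single bond. The atoms are easiest to follow in the labelled structures. In `[N-:7]=[N+:5]=[O:6]` the terminal atoms are O6 and N7, with N5 in the middle. In `CC(=O)O[C:3]1=[CH:8]CCC1` the double bond joins C3, which carries the acetoxy group, to C8, which carries a hydrogen.

The fork lies in which terminal atom goes to which carbon. On the acetoxy-bearing carbon at oxygen path the reaction is `[N-:7]=[N+:5]=[O:6].CC(=O)O[C:3]1=[CH:8]CCC1>>CC(=O)O[C@:3]12CCC[C@H:8]1[N:7]=[N:5][O:6]2`, and the new ring runs C3, O6, N5, N7, C8. On the acetoxy-bearing carbon at nitrogen path the reaction is `[N-:7]=[N+:5]=[O:6].CC(=O)O[C:3]1=[CH:8]CCC1>>CC(=O)O[C@:3]12CCC[C@H:8]1[O:6][N:5]=[N:7]2`, and the new ring runs C3, N7, N5, O6, C8. The products are `CC(=O)O[C@:3]12CCC[C@H:8]1[N:7]=[N:5][O:6]2` and `CC(=O)O[C@:3]12CCC[C@H:8]1[O:6][N:5]=[N:7]2`. Each of them has a new ring of five atoms fused at C3-C8 to the carbocycle of five atoms, and in each the acetoxy group stays on C3. At the transition state of each path, too, the reacting atoms form a ring of five atoms.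

Three questions are open. How far has each new bond come at its transition state? How high is each barrier? And in what respects do the two transition states differ?

Take the new bonds path by path. Here by bond order is meant the Wiberg bond order in the IAO basis, at B3LYP-D3(BJ)/def2-SVP. On the path that joins O6 to the acetoxy-bearing carbon, O6-C3 stands at 27% of its change in bond order at the transition state of the acetoxy-bearing carbon at oxygen path, and N7-C8 stands at 45% of its change in bond order. Now turn the molecule round, with O6 meeting C8 and N7 meeting C3. In that orientation O6-C8 stands at 36% of its change in bond order at the transition state of the acetoxy-bearing carbon at nitrogen path, and N7-C3 stands at 41% of its change in bond order.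

Both paths start from the same two molecules, and the next question is the height of each barrier. The level is ωB97M-V/def2-TZVP//B3LYP-D3(BJ)/def2-SVP in the gas phase and the energies are given in electronic energy, unless something else is named; a barrier is counted from the separated molecules. In the calculation, from the acetoxy-bearing carbon at nitrogen path to the acetoxy-bearing carbon at oxygen path the barrier in electronic energy above the separated molecules at ωB97M-V/def2-TZVP//B3LYP-D3(BJ)/def2-SVP in the gas phase goes down by 2.2 kcal/mol, from 28.0 kcal/mol to 25.8 kcal/mol. The acetoxy-bearing carbon at oxygen path is favoured over the acetoxy-bearing carbon at nitrogen path, of the paths computed.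

And what of the two products? The reaction energy in electronic energy between the separate, relaxed molecules of the two sides at ωB97M-V/def2-TZVP//B3LYP-D3(BJ)/def2-SVP in the gas phase on the acetoxy-bearing carbon at oxygen path, -21.2 kcal/mol, is lower than that on the acetoxy-bearing carbon at nitrogen path, -17.8 kcal/mol.

How do the two transition states compare? The place of each on its path comes in view through the bond orders. The transition state is early in both paths, and the mean share of their change in bond order that the two forming bonds have made at the transition state of the acetoxy-bearing carbon at nitrogen path, 38%, and that at the transition state of the acetoxy-bearing carbon at oxygen path, 36%, are about the same. The next thing to ask about is the balance between the two new bonds within each structure. The synchronicity at the transition state of the acetoxy-bearing carbon at oxygen path, 0.76, is smaller than that at the transition state of the acetoxy-bearing carbon at nitrogen path, 0.92.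

Which of the two new bonds stands behind on the acetoxy-bearing carbon at oxygen path? At the transition state of the acetoxy-bearing carbon at oxygen path, O6-C3 is less advanced than N7-C8.

The barriers can also be read from the geometry calculation itself: the barrier in electronic energy above the separated molecules at B3LYP-D3(BJ)/def2-SVP in the gas phase on the acetoxy-bearing carbon at oxygen path, 20.4 kcal/mol, is lower than that on the acetoxy-bearing carbon at nitrogen path, 23.0 kcal/mol.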